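The reaction `C[Si](C)(C)C[N:1]=[N+:9]=[N-:3].FC[C:5]#[CH:4]>>C[Si](C)(C)C[n:1]1[n:9][n:3][cH:4][c:5]1CF` has to make two bonds: N1-C5 forms between the substituted nitrogen of the azide and the substituted carbon of the alkyne, N3-C4 forms between the terminal nitrogen and the terminal carbon, and no bond breaks outright. One molecule is an organic azide, a chain of three nitrogen atoms in which N1 is joined to the carbon of a methylene group, N9 in the middle carries a positive formal charge and N3 at the end carries a negative one. The methylene carbon on N1 is bonded to a silicon atom with three methyl groups. The other molecule is a terminal alkyne: C4 bears a hydrogen atom, and C5 bears a methylene carbon with one fluorine atom on it. The triple bond C5-C4 and the two nitrogen-nitrogen links N1-N9 and N9-N3 each become bonds of a new ring. The new ring of the product has five atoms, three of nitrogen and two of carbon. N1 and C5 are now bonded neighbours in it, each bearing its carbon substituent, while N9 and N3 bear no group and no formal charge. The numbers of 52 reactions of our own computing, each, as drawn, a 1,3-dipolar cycloaddition of an azide to an alkyne, stand together on a card (a summary in numbers, counted over reactions of one class) of this reaction's class; without exception they pair an azide with a terminal alkyne; where a reaction has more than one path, the card counts the one that bonds the substituted carbon of the alkyne to the substituted nitrogen of the azide. From one of the card's reactions to the next the group on the azide's nitrogen and the group on the methylene carbon beside a terminal triple bond change; nothing else that is drawn differs among them. At ωB97M-V/def2-TZVP//B3LYP-D3(BJ)/def2-SVP in the gas phase, all energies are electronic; a barrier counts from the separated molecules. The barriers on the card centre on a median of 18.0 kcal/mol and, for eight of ten, stay between 16.4 kcal/mol and 19.3 kcal/mol. On its own members, one left out at a time, the card's estimate errs by 1.1 kcal/mol on the mean and stays within two kcal/mol for 88% of them. The other members' median gives this reaction 18.0 kcal/mol. Computed for this reaction itself, the barrier is 17.2 kcal/mol. Among the card's barriers this one lies inside the span that holds eight of ten. By 0.8 kcal/mol the estimate is too high: a miss smaller than the card's mean error, 1.1 kcal/mol. At the saddle point, in eight of ten of the card's reactions N1-C5 measures between 2.20 Å and 2.25 Å; the card's estimate is 2.23 Å, the calculated length 2.22 Å; in eight of ten of the card's reactions N3-C4 measures between 2.10 Å and 2.16 Å; the card's estimate is 2.12 Å, the calculated length 2.11 Å. N1-C5 is the longer of the two forming bonds in the card's estimate and in the calculation alike.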